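`C[N:6]([SiH3:9])[C:4](CC#N)=[O:5]`

Let us begin with what is on the board. N6 carries three groups: a methyl group, the silyl group around Si9, and the carbonyl carbon C4. C4 in turn carries the oxygen O5 and a methylene group that ends in the cyano group. So N6 and O5 are both bonded to C4, and the silicon starts out on N6.

We write the step out in full: `C[N:6]([SiH3:9])[C:4](CC#N)=[O:5]>>C/[N:6]=[C:4](\CC#N)[O:5][SiH3:9]`.

The step drawn here, read from left to right, is a 1,3-shift of a silyl group from nitrogen to oxygen.

Reading across the arrow, we see that Si9-O5 forms and Si9-N6 breaks. N6-C4 rises to a double bond, and C4-O5 drops to a single bond. The methyl group stays on N6, and the methylene group stays on C4.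

Now for what the drawing leaves open. How high is the saddle point between these two ends? When we say "the barrier", which kind of energy do we mean? And from which point do we start counting?

To fix our terms, the level is ωB97M-V/def2-TZVP//B3LYP-D3(BJ)/def2-SVP in the gas phase and the energies are given in electronic energy, unless something else is named; a barrier is counted from the reactant at its lowest located minimum. The calculation assigns this shift a barrier of 13.7 kcal/mol in electronic energy above the reactant at its lowest located minimum at ωB97M-V/def2-TZVP//B3LYP-D3(BJ)/def2-SVP in the gas phase.

Let us walk through the kinds of energy, one at a time, and write each value beneath the last. Next on the board comes a barrier of 13.1 kcal/mol in electronic energy with zero-point energy above the reactant at its lowest located minimum at ωB97M-V/def2-TZVP//B3LYP-D3(BJ)/def2-SVP in the gas phase. For the enthalpy we write a barrier of 12.8 kcal/mol in enthalpy above the reactant at its lowest located minimum at ωB97M-V/def2-TZVP//B3LYP-D3(BJ)/def2-SVP in the gas phase. The free energy enters as a barrier of 13.3 kcal/mol in free energy (harmonic, 1 atm) above the reactant at its lowest located minimum at ωB97M-V/def2-TZVP//B3LYP-D3(BJ)/def2-SVP in the gas phase.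

There is also a second way to treat the soft vibrations. The treatment of low modes after Grimme gives each vibration an entropy between that of a harmonic oscillator and that of a free rotor, the softer the vibration the closer to the rotor, while zero-point energy and enthalpy stay harmonic. With that treatment we have a barrier of 13.3 kcal/mol in free energy (low modes after Grimme, 1 atm) above the reactant at its lowest located minimum at ωB97M-V/def2-TZVP//B3LYP-D3(BJ)/def2-SVP in the gas phase.

The standard state is the remaining entry. Changing it gives us a barrier of 13.3 kcal/mol in free energy (harmonic, 1 M) above the reactant at its lowest located minimum at ωB97M-V/def2-TZVP//B3LYP-D3(BJ)/def2-SVP in the gas phase. Making both changes leaves us with a barrier of 13.3 kcal/mol in free energy (low modes after Grimme, 1 M) above the reactant at its lowest located minimum at ωB97M-V/def2-TZVP//B3LYP-D3(BJ)/def2-SVP in the gas phase.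

At the level of the geometries, how far does that last kind of energy stand from the bare electronic energy? Going from electronic energy to free energy (low modes after Grimme, 1 M) at B3LYP-D3(BJ)/def2-SVP in the gas phase moves the barrier, counted from the reactant at its lowest located minimum, by 0.4 kcal/mol, which counts as about the same.

Now the starting point of the count. This step involves one molecule and no second partner, so there are no separated molecules to count from. The path has a minimum of its own at the reactant end, and counting from there we write a barrier of 13.7 kcal/mol in electronic energy above the minimum at the reactant end of the path at ωB97M-V/def2-TZVP//B3LYP-D3(BJ)/def2-SVP in the gas phase.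

Where does the step lead, once the silicon is on O5?

The calculation finds a reaction energy of 4.2 kcal/mol in electronic energy between the minima at the two ends of the path at ωB97M-V/def2-TZVP//B3LYP-D3(BJ)/def2-SVP in the gas phase.

We also note a reaction energy of 6.3 kcal/mol in electronic energy between the minima at the two ends of the path at B3LYP-D3(BJ)/def2-SVP in the gas phase.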